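At the reactant end of the path two separate molecules lie side by side, `CC(=O)[N-:1][N+:4](C)=[CH2:2]` and `C/[CH:5]=[CH:8]/[N+](=O)[O-]`, and every bond is still as drawn. In the first molecule N1 carries a formal negative charge and an acetyl group. N1 is joined to N4, which carries a formal positive charge and a methyl group, and N4 holds the methylene carbon C2 by a double bond. In the second molecule C5 bears a methyl group and C8 bears the nitro group, with a double bond of trans geometry between the two carbons. The product `CC(=O)[N:1]1[N:4](C)[CH2:2][C@H:8]([N+](=O)[O-])[C@H:5]1C` is a ring of five atoms, made of two nitrogens and three carbons. To reach it, C2-C8 forms and N1-C5 forms. As these links are made, C2-N4 drops to a single bond, and C8-C5 drops to a single bond as well. The formal charges on N1 and N4 are gone in the product, and the acetyl, methyl and nitro groups pass through untouched. The calculation follows the exo arrangement of the two molecules.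

Three questions are open. Does the ring close in a single passage or with a stop on the way? Where on that passage does the transition state lie? How high is the climb to it?

Two conventions are needed to follow the path. For the bonds, by bond order is meant the Wiberg bond order in the IAO basis, by charge the IAO charge. For the energies, barriers are counted from the complex of the two partners; unless something else is named they are given in electronic energy, in the gas phase, at B3LYP-D3(BJ)/def2-SVP.

The place to start is the two gaps that must close, the one between C2 and C8 and the one between N1 and C5. The computed path shows that at 2% of the stretch of the path in which the bonds change the electronic energy at B3LYP-D3(BJ)/def2-SVP in the gas phase is 1.8 kcal/mol above the complex of the two partners, with C2-C8 at 2.92 Å (bond order 0.04), N1-C5 at 2.55 Å (0.09).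

On the question of a stop along the way, the path runs in one stage. The next thing to locate is the top of the profile, and the transition state lies at 46% of the stretch of the path in which the bonds change. In terms of the bonds, judged by how far the bond changes have come, the transition state is early.

How far along must one go to see each new link at the midpoint of its change? In the calculation N1-C5 reaches half of its change at 56% of the stretch of the path in which the bonds change. For the other link, C2-C8 reaches half of its change at 65% of that stretch.

The product side of the summit comes next, where the same two distances and their bond orders are again the things to read. There, at 74% of the stretch of the path in which the bonds change the electronic energy at B3LYP-D3(BJ)/def2-SVP in the gas phase is 4.1 kcal/mol below the complex of the two partners, with C2-C8 at 2.03 Å (bond order 0.61), N1-C5 at 1.79 Å (0.72).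

The height of the climb remains. The optimised saddle point gives a 6.0 kcal/mol barrier in electronic energy above the complex of the two partners at B3LYP-D3(BJ)/def2-SVP in the gas phase. A single-point energy on the same geometries yields a 9.8 kcal/mol barrier in electronic energy above the complex of the two partners at ωB97M-V/def2-TZVP//B3LYP-D3(BJ)/def2-SVP in the gas phase.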